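Let us begin with what the forecaster has on the board and what it lacks. It has the two drawn structures, `C=[C:7]=[C:3](C)[N:6]=[CH2:8]` and `[CH-]=[N+]=C(C)C=C`, the list of bonds that change, and the method to be used. It has no energy, no distance and no bond order from any calculation.

We read the drawings ourselves. H8 sits on C8, the terminal carbon bound to N6. N6 is bound to C3, which carries the methyl group, and C3 is bound to C7, the middle carbon of the allene. In the product the former H8 stands on C7, N6 carries a formal positive charge and C8 a formal negative one. So C8-H8 breaks and C7-H8 forms, and the atoms H8, C8, N6, C3 and C7 make up a ring of five at the transition state.

Now the forecast. The forecaster reasoned that the hydrogen would have to bridge two carbons that share no bond. It expected both distances to hydrogen to be stretched beyond ordinary bond lengths. The forecaster pictured the product as charge-separated and high in energy, so the step should be endothermic. From that it inferred that the transition state should be late, with the hydrogen expected closer to C7 than to C8. On the cost, the forecaster argued that breaking a strong bond to hydrogen on an unsaturated carbon while separating charge should be expensive. It thought the methyl group would help only mildly, and it judged that the allene carbon would be a reasonable acceptor of hydrogen.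

We turn to the calculation, geometry ahead of energy. The saddle point found by the calculation has C7-H8 at 1.36 Å and C8-H8 at 1.50 Å at the transition state, and it carries a single imaginary frequency of 1394i cm-1. For scale, the calculation gives C8-H8 at 1.11 Å at the reactant end of the path and C7-H8 at 1.10 Å at the product end of the path.

How far has each bond gone? A word on definitions: the charges are IAO charges and the bond orders are of Wiberg's kind, in the IAO basis, at B3LYP-D3(BJ)/def2-SVP. The calculation gives a bond order of 0.51 for C7-H8 at the transition state and a bond order of 0.41 for C8-H8. On this measure C7-H8 has made 55% of its change in bond order, and C8-H8 has made 56% of its change in bond order. The backbone of the ring shows a bond order of 1.34 for C3-C7 and a bond order of 1.36 for C3-N6. For the whole event the calculation gives a synchronicity of 0.99 at the transition state, and the path has a single stage.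

What does the migrating hydrogen carry? The calculation puts 0.11 e on H8 at the reactant end of the path and 0.11 e on H8 at the transition state.

Now the energies, and the convention goes on the board once: unless something else is named, an energy here is an electronic energy at ωB97M-V/def2-TZVP on geometries from B3LYP-D3(BJ)/def2-SVP in the gas phase, and a barrier is counted from the minimum at the reactant end of the path. The calculation gives a barrier of 48.5 kcal/mol in electronic energy above the minimum at the reactant end of the path at ωB97M-V/def2-TZVP//B3LYP-D3(BJ)/def2-SVP in the gas phase. Across the step it gives a reaction energy of 11.4 kcal/mol in electronic energy between the minima at the two ends of the path at ωB97M-V/def2-TZVP//B3LYP-D3(BJ)/def2-SVP in the gas phase.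

That leaves the verdicts, item by item. On the new bond to hydrogen, the blind forecast of 1.38 Å for C7-H8 at the transition state came out 0.02 Å too long, which counts as a hit. On the old one, the forecast of 1.42 Å for C8-H8 came out 0.08 Å too short, which counts as a hit. On where the saddle point lies along the path, the blind forecast that the transition state would be late does not hold: the transition state is central. On the height of the climb, the blind forecast of 52.0 kcal/mol for the barrier in electronic energy above the minimum at the reactant end of the path at ωB97M-V/def2-TZVP//B3LYP-D3(BJ)/def2-SVP in the gas phase came out 3.5 kcal/mol too high.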